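`[CH:4]#[N+:1][S-:3].FC(F)(F)Oc1ccc([C:8]#[N:2])cc1`

Bonds to make, C4-N2 and S3-C8, and triple bonds that end with a reduced order, C4-N1 and N2-C8, all in `[CH:4]#[N+:1][S-:3].FC(F)(F)Oc1ccc([C:8]#[N:2])cc1>>FC(F)(F)Oc1ccc(-[c:8]2[s:3][n:1][cH:4][n:2]2)cc1`. The step drawn here, read from left to right, is a 1,3-dipolar cycloaddition of a nitrile sulfide to a nitrile.

The nitrile sulfide is `[CH:4]#[N+:1][S-:3]`, a chain of three atoms: C4, N1 and S3. C4 is the carbon end, and beyond its triple bond to N1 it carries one hydrogen. N1 is the middle atom, drawn with the formal positive charge, bonded to C4 on one side and S3 on the other. S3 is the sulfur end, drawn with the formal negative charge, and it has no other neighbour. That one hydrogen is the only thing attached to the chain.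

The nitrile is `FC(F)(F)Oc1ccc([C:8]#[N:2])cc1`. Its cyano group is C8 triple-bonded to N2, and C8 is attached to a six-membered carbon ring. Para to that attachment, the same ring carries a trifluoromethoxy group, an oxygen linking the ring to a carbon with three fluorines. N2 is the terminal atom of the cyano group. Neither the ring nor the trifluoromethoxy group has a bond on the list of changes.

The ends of the chain pair crosswise with the cyano group: C4 with N2, S3 with C8. C4-N2 forms, and S3-C8 forms. C4-N1 and N2-C8 stay as bonds, no longer triple.

New in `FC(F)(F)Oc1ccc(-[c:8]2[n:2][cH:4][n:1][s:3]2)cc1` is a five-membered ring of C8, S3, N1, C4 and N2: one sulfur, two nitrogens, two carbons. C4 now bears two nitrogens and keeps its hydrogen; C8 bears S3, N2 and the aryl ring.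

Both barriers count from the separated molecules, at B3LYP-D3(BJ)/def2-SVP in the gas phase, with geometries and harmonic frequencies of that level; in this class two molecules meet at the saddle point. Added here is the change in zero-point energy, the energy that a molecule's vibrations keep even at absolute zero. This reaction's barrier: 4.5 kcal/mol in electronic energy, 5.8 kcal/mol with zero-point energy; the correction is +1.3 kcal/mol. 30 reactions of the class are counted: their median correction is +0.9 kcal/mol, and four of five run from +0.6 kcal/mol to +1.3 kcal/mol. For a further reaction of the class: its electronic barrier plus 0.9 kcal/mol, margin 0.4 kcal/mol: enough in at least four of five counted reactions. This reaction's own sum, 5.4 kcal/mol, misses the computed 5.8 kcal/mol by 0.4 kcal/mol: inside the margin.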